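Which bonds have to be made and broken in the step `N#CC[C:1](CC#N)=[O+:7][O-:4].c1coc(C[NH2:8])c1>>N#CC[C:1](CC#N)([O:7][OH:4])[NH:8]Cc1ccco1`, and what stands at the reacting atoms on each side?

C1-N8 and O4-H8 have to be made, and N8-H8 has to be broken. The step drawn here, read from left to right, is an addition of an N-H bond across a carbonyl oxide.

The left side holds two molecules. One is `N#CC[C:1](CC#N)=[O+:7][O-:4]`, the carbonyl oxide, with the chain C1, O7, O4: C1 is double-bonded to O7, and O7 is singly bonded to O4. As drawn, O7 carries a formal positive charge and O4 a formal negative charge. C1 bears two identical arms, each a methylene group ending in a cyano group, and no hydrogen. The other molecule is `[NH2:8]Cc1ccco1`, a primary amine: N8 holds two hydrogens, H8 among them, and a methylene group that links it to a furan ring, a five-membered ring with one oxygen, at the ring carbon next to that oxygen.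

The right side holds one molecule, `N#CC[C:1](CC#N)([NH:8]Cc1ccco1)[O:7][OH:4]`. In it the new bond C1-N8 joins the two reactants, and C1-O7 drops to a single bond. C1 has four single bonds, to the two arms, O7 and N8, and neither oxygen carries a formal charge. The oxygen O4 ends the chain as a hydroperoxide group through the new bond O4-H8. With N8-H8 broken, N8 is a secondary amine nitrogen, holding one hydrogen, the methylene group and C1.

The two reaction energies told here are taken between the separate, relaxed molecules of the two sides, as the product side's energy less the reactant side's; a single level serves throughout, B3LYP-D3(BJ)/def2-SVP in the gas phase, for geometries and harmonic frequencies too; throughout this class two molecules become one; 298.15 K, every species an ideal gas at 1 atm; the entropy term means minus the temperature times the entropy of the product side less that of the reactant side, so lost entropy shows as a plus. This step's reaction energy is -53.8 kcal/mol in electronic energy and -37.4 kcal/mol in free energy: a correction of +16.4 kcal/mol. The entropy term alone comes to +13.9 kcal/mol: the product is one molecule where two moved and turned freely, and that motion is now vibration; the remaining +2.5 kcal/mol of the correction comes from zero-point energy and thermal enthalpy. Leaving the class aside and counting all 30,148 computed steps in which two molecules become one, none larger than 28 non-hydrogen atoms, the correction has a median of +18.1 kcal/mol, and four in five lie between +16.0 kcal/mol and +19.8 kcal/mol; where no class is known, the rule by the count of molecules serves: add 18.1 kcal/mol to the electronic reaction energy and keep a margin of 2.1 kcal/mol. The margin is too narrow for some kinds of joining, though, whose correction is only about 15 kcal/mol. In this one class 41 steps are counted: median correction +15.8 kcal/mol, four fifths of them between +13.9 kcal/mol and +17.2 kcal/mol; this step lies inside that range. With the class known, add 15.8 kcal/mol to a further step's electronic reaction energy to get the one in free energy, with a margin of 1.9 kcal/mol, that range's farthest reach from its median, which covers at least four in five of the counted steps; such a margin covers the correction alone and says nothing of how accurate either reaction energy is. The rule by the count of molecules, worked on this step, gives -35.7 kcal/mol where the calculation has -37.4 kcal/mol: 1.7 kcal/mol apart, inside that rule's margin of 2.1 kcal/mol. The class's rule on this step: -53.8 kcal/mol plus 15.8 kcal/mol gives -38.0 kcal/mol, which lies 0.6 kcal/mol from the computed -37.4 kcal/mol, inside the class's margin of 1.9 kcal/mol; on this step the class's rule is the closer of the two.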